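`CC(=O)[CH2:3][O:8][N:7](C)C`

C3-N7 is the new bond to be made and C3-O8 the bond to be broken in the step drawn as `CC(=O)[CH2:3][O:8][N:7](C)C>>CC(=O)[CH2:3][N+:7](C)(C)[O-:8]`. The class of this step gathers steps that start from one molecule, drawn from two public data sets and recomputed alike, in each of which, as here, a carbon-nitrogen bond forms and a carbon-oxygen bond breaks. Of a structure only the changing bonds, and which of them have an atom in common, decide on membership; 10 non-hydrogen atoms is the largest member's size. The reactant is an open chain built on a ketone: a methyl group and the methylene carbon C3 stand on the carbonyl carbon. C3 carries two hydrogens, and its remaining bond goes to O8. O8 has two neighbours, C3 and N7, and so links the carbon to the nitrogen. N7 has three bonds, to O8 and to two methyl groups, and the reactant carries no formal charge on any atom. The reacting atoms lie in a row, C3 on O8 on N7, so C3 and N7 stand two bonds apart, with O8 between them. Both changing bonds have C3 in common, and C3 exchanges one neighbour for the other. In the product, C3 is bonded directly to N7, which now bears a formal positive charge. O8 is a terminal oxygen with a single bond to N7 and a formal negative charge, and the product is an amine oxide. Counted from the minimum at the reactant end of the path: electronic energies, gas phase, geometries from B3LYP-D3(BJ)/def2-SVP throughout. This step's barrier is 73.3 kcal/mol at B3LYP-D3(BJ)/def2-SVP and 72.0 kcal/mol at ωB97M-V/def2-TZVP: it moves by -1.3 kcal/mol. The 120 steps of its class computed alike show -0.6 kcal/mol in the median for that change, eight of ten between -2.1 kcal/mol and +3.6 kcal/mol: this step lies inside that span. Here the allowance outweighs the class's median move, -0.6 kcal/mol; the barrier at ωB97M-V/def2-TZVP of a next step computed alike is estimated by its barrier at B3LYP-D3(BJ)/def2-SVP with the class's median added, give or take 4.2 kcal/mol: the sum lay that near in eight of ten or more of the steps counted. With nothing added this step's barriers at B3LYP-D3(BJ)/def2-SVP and at ωB97M-V/def2-TZVP lie 1.3 kcal/mol apart; the sum with the median, 72.7 kcal/mol, is 0.7 kcal/mol off, within the allowance. The 120 steps counted include this step.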